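The ring of atoms in which the bonds change has to be read from the step as drawn: `C/[N+:1]([O-:2])=[CH:7]/c1ccccc1Cl.FC(F)(F)C[C:3]#[CH:6]>>C[N:1]1[O:2][CH:6]=[C:3](CC(F)(F)F)[C@@H:7]1c1ccccc1Cl`. At the saddle point the reacting atoms N1, O2, C6, C3 and C7 form a ring of five atoms. The step drawn here, read from left to right, is a 1,3-dipolar cycloaddition of a nitrone to an alkyne.

What do the drawings settle by themselves? C7 carries the chlorophenyl ring and is double-bonded to N1, which holds the methyl group and O2. C3 carries the methylene that bears the trifluoromethyl group, and C6 is the end carbon of the alkyne. Two bonds form, C7-C3 and O2-C6. C7-N1 drops to a single bond, and C3-C6, triple in the alkyne, is drawn double in the product.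

What do they leave open? How high is the barrier, and how much does that number depend on the level that delivers it? Any answer has to name its level. The saddle point and the minima on both sides were optimised at B3LYP-D3(BJ)/def2-SVP, and every other level here is a single point on those structures.

What follows is electronic energy at B3LYP-D3(BJ)/def2-SVP in the gas phase, with each barrier counted from the separated molecules, wherever nothing else is named. The optimised saddle point carries an 8.0 kcal/mol barrier at B3LYP-D3(BJ)/def2-SVP in the gas phase, in electronic energy, above the separated molecules. The step as a whole comes with a -47.7 kcal/mol reaction energy at B3LYP-D3(BJ)/def2-SVP in the gas phase, in electronic energy, between the separate, relaxed molecules of the two sides.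

A sceptic asks for a second opinion before trusting that pair. What does B3LYP/6-31G(d) report? Its single point yields an 18.7 kcal/mol barrier at B3LYP/6-31G(d)//B3LYP-D3(BJ)/def2-SVP in the gas phase, in electronic energy, above the separated molecules. For the whole step there is a -39.6 kcal/mol reaction energy at B3LYP/6-31G(d)//B3LYP-D3(BJ)/def2-SVP in the gas phase, in electronic energy, between the separate, relaxed molecules of the two sides. With B3LYP-D3(BJ)/def2-SVP as the reference, B3LYP/6-31G(d)//B3LYP-D3(BJ)/def2-SVP gives a barrier, counted from the separated molecules, that is 10.7 kcal/mol higher, in electronic energy in the gas phase.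

And M06-2X/6-31G(d)? The calculation brings a 10.2 kcal/mol barrier at M06-2X/6-31G(d)//B3LYP-D3(BJ)/def2-SVP in the gas phase, in electronic energy, above the separated molecules. Beside it stands a -54.0 kcal/mol reaction energy at M06-2X/6-31G(d)//B3LYP-D3(BJ)/def2-SVP in the gas phase, in electronic energy, between the separate, relaxed molecules of the two sides. With B3LYP-D3(BJ)/def2-SVP as the reference, M06-2X/6-31G(d)//B3LYP-D3(BJ)/def2-SVP gives a barrier, counted from the separated molecules, that is 2.2 kcal/mol higher, in electronic energy in the gas phase.

What happens with the basis set changed to that of M06-2X/6-311+G(d,p)? The answer is a 12.8 kcal/mol barrier at M06-2X/6-311+G(d,p)//B3LYP-D3(BJ)/def2-SVP in the gas phase, in electronic energy, above the separated molecules. The step then carries a -48.6 kcal/mol reaction energy at M06-2X/6-311+G(d,p)//B3LYP-D3(BJ)/def2-SVP in the gas phase, in electronic energy, between the separate, relaxed molecules of the two sides. With B3LYP-D3(BJ)/def2-SVP as the reference, M06-2X/6-311+G(d,p)//B3LYP-D3(BJ)/def2-SVP gives a barrier, counted from the separated molecules, that is 4.8 kcal/mol higher, in electronic energy in the gas phase.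

One functional remains, with two basis sets to check. Its single point at ωB97X-D/def2-SVP yields a 10.5 kcal/mol barrier at ωB97X-D/def2-SVP//B3LYP-D3(BJ)/def2-SVP in the gas phase, in electronic energy, above the separated molecules. Next to that comes a -54.1 kcal/mol reaction energy at ωB97X-D/def2-SVP//B3LYP-D3(BJ)/def2-SVP in the gas phase, in electronic energy, between the separate, relaxed molecules of the two sides. With B3LYP-D3(BJ)/def2-SVP as the reference, ωB97X-D/def2-SVP//B3LYP-D3(BJ)/def2-SVP gives a barrier, counted from the separated molecules, that is 2.5 kcal/mol higher, in electronic energy in the gas phase.

The last single point brings a 16.9 kcal/mol barrier at ωB97X-D/def2-TZVP//B3LYP-D3(BJ)/def2-SVP in the gas phase, in electronic energy, above the separated molecules. The whole step comes with a -46.7 kcal/mol reaction energy at ωB97X-D/def2-TZVP//B3LYP-D3(BJ)/def2-SVP in the gas phase, in electronic energy, between the separate, relaxed molecules of the two sides. With B3LYP-D3(BJ)/def2-SVP as the reference, ωB97X-D/def2-TZVP//B3LYP-D3(BJ)/def2-SVP gives a barrier, counted from the separated molecules, that is 8.9 kcal/mol higher, in electronic energy in the gas phase.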